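`O=C(C(F)(F)F)[C:4]#[N+:2][S-:1].C1COC([C:9]#[N:6])O1`

Read as drawn, the left-hand partner carries a carbonyl group directly on C4, and the carbonyl carbon in turn bears a trifluoromethyl group. C4 is triply bonded to N2, which has a formal positive charge, and N2 is joined to S1, which has a formal negative charge. The other partner has its cyano group, C9 and N6, attached to a saturated five-membered ring, at the ring carbon that stands between the two oxygen atoms. The reaction as drawn is `O=C(C(F)(F)F)[C:4]#[N+:2][S-:1].C1COC([C:9]#[N:6])O1>>O=C(C(F)(F)F)[c:4]1[n:2][s:1][c:9](C2OCCO2)[n:6]1`. The step drawn here, read from left to right, is a 1,3-dipolar cycloaddition of a nitrile sulfide to a nitrile. Two bonds form, C4-N6 and S1-C9, so the two ends of the left-hand partner, C4 and S1, close onto the nitrogen and the carbon of the cyano group. The product has a five-membered ring of C4, N2, S1, C9 and N6, with the carbonyl group on C4 and the oxygen-bearing ring on C9.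

The saddle point and the minima on both sides were optimised at B3LYP-D3(BJ)/def2-SVP, and each other level named here is a single point on those geometries. How high is the barrier at the level of those geometries, and what reaction energy goes with it? How far do the two numbers differ once the basis set is exchanged, and once another functional takes its place?

For all of this, barriers are counted from the separated molecules; unless something else is named they are given in electronic energy, in the gas phase, at B3LYP-D3(BJ)/def2-SVP. The reference for each shift is a 2.3 kcal/mol barrier in electronic energy above the separated molecules at B3LYP-D3(BJ)/def2-SVP in the gas phase. The step as a whole comes with a reaction energy of -56.6 kcal/mol in electronic energy between the separate, relaxed molecules of the two sides at B3LYP-D3(BJ)/def2-SVP in the gas phase.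

The first exchange keeps the functional and alters the basis set. This single point yields a 2.5 kcal/mol barrier in electronic energy above the separated molecules at B3LYP-D3(BJ)/6-31G(d)//B3LYP-D3(BJ)/def2-SVP in the gas phase. For the step as a whole it has a reaction energy of -56.1 kcal/mol in electronic energy between the separate, relaxed molecules of the two sides at B3LYP-D3(BJ)/6-31G(d)//B3LYP-D3(BJ)/def2-SVP in the gas phase. What does that amount to as a shift? Set against B3LYP-D3(BJ)/def2-SVP, B3LYP-D3(BJ)/6-31G(d)//B3LYP-D3(BJ)/def2-SVP moves the barrier, counted from the separated molecules, by 0.2 kcal/mol, which counts as about the same, both in electronic energy in the gas phase.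

The second exchange again keeps the functional and takes up another basis set. The saddle point now comes out with a 5.8 kcal/mol barrier in electronic energy above the separated molecules at B3LYP-D3(BJ)/def2-TZVP//B3LYP-D3(BJ)/def2-SVP in the gas phase. The two ends of the step are set apart by a reaction energy of -52.6 kcal/mol in electronic energy between the separate, relaxed molecules of the two sides at B3LYP-D3(BJ)/def2-TZVP//B3LYP-D3(BJ)/def2-SVP in the gas phase. As a shift, set against B3LYP-D3(BJ)/def2-SVP, B3LYP-D3(BJ)/def2-TZVP//B3LYP-D3(BJ)/def2-SVP raises the barrier, counted from the separated molecules, by 3.5 kcal/mol, both in electronic energy in the gas phase.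

Now the functional is replaced, and two single points share the new one while differing in basis set. The first of the pair yields a 5.0 kcal/mol barrier in electronic energy above the separated molecules at M06-2X/6-31G(d)//B3LYP-D3(BJ)/def2-SVP in the gas phase. Its figure for the whole step is a reaction energy of -61.2 kcal/mol in electronic energy between the separate, relaxed molecules of the two sides at M06-2X/6-31G(d)//B3LYP-D3(BJ)/def2-SVP in the gas phase. Set against B3LYP-D3(BJ)/def2-SVP, M06-2X/6-31G(d)//B3LYP-D3(BJ)/def2-SVP raises the barrier, counted from the separated molecules, by 2.7 kcal/mol, both in electronic energy in the gas phase.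

The second of the pair has a 7.5 kcal/mol barrier in electronic energy above the separated molecules at M06-2X/def2-TZVP//B3LYP-D3(BJ)/def2-SVP in the gas phase. For the whole step it has a reaction energy of -58.8 kcal/mol in electronic energy between the separate, relaxed molecules of the two sides at M06-2X/def2-TZVP//B3LYP-D3(BJ)/def2-SVP in the gas phase. Set against B3LYP-D3(BJ)/def2-SVP, M06-2X/def2-TZVP//B3LYP-D3(BJ)/def2-SVP raises the barrier, counted from the separated molecules, by 5.2 kcal/mol, both in electronic energy in the gas phase.

One level remains, with a third functional. The calculation there arrives at a 9.2 kcal/mol barrier in electronic energy above the separated molecules at ωB97X-D/def2-TZVP//B3LYP-D3(BJ)/def2-SVP in the gas phase. The step as a whole carries a reaction energy of -60.9 kcal/mol in electronic energy between the separate, relaxed molecules of the two sides at ωB97X-D/def2-TZVP//B3LYP-D3(BJ)/def2-SVP in the gas phase. Set against B3LYP-D3(BJ)/def2-SVP, ωB97X-D/def2-TZVP//B3LYP-D3(BJ)/def2-SVP raises the barrier, counted from the separated molecules, by 6.9 kcal/mol, both in electronic energy in the gas phase.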